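A: The forecaster had the drawn step in front of it: `c1cc(OCc2nc3ccccc3cc2)ccc1[C@H]([C:4]([O-:8])=O)C1CCCC1.[CH3:1][Br:2]>>c1(ccc(cc1)[C@H]([C:4](=O)[O:8][CH3:1])C1CCCC1)OCc1ccc2ccccc2n1.[Br-:2]`. O8-C1 forms and C1-Br2 breaks. The step is a displacement of halide from an alkyl halide by a carboxylate.

B: What could it not see?

A: Any number of the calculation: no energy and no length.

B: So what did it picture from the structures alone?

A: The forecaster pictured O8 attacking C1 from the side opposite Br2. It expected the three hydrogens on C1 to invert as bromide leaves.

B: And the large groups on the alpha carbon?

A: The forecaster argued that the cyclopentyl and aryl groups sit beside the carboxylate and should cost the attack hardly anything.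

B: What should keep a barrier in place, then?

A: The forecaster reasoned that O8 must draw charge out of the delocalised carboxylate, and that this should keep the barrier from vanishing. It judged that the large framework should stabilise the reactants and the transition state alike. The free energy correction should add a small amount to the electronic climb.

B: And what did it expect of the two bonds?

A: The forecaster reasoned that the step should release energy. It expected a somewhat early transition state. It expected C1-Br2 to be stretched beyond its normal value. It expected O8-C1 to stay longer than an ester single bond.

B: Now the calculation.

A: Coordinates and energies were computed with OrbMol v2, which is a neural network potential. The scale is gas-phase free energy (298 K, 1 atm, low modes after Grimme), from the partners' complex, unless said otherwise.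

B: How high is the climb?

A: The calculation gives a barrier of 13.6 kcal/mol. The blind guess of 11.0 kcal/mol for the barrier ended up 2.6 kcal/mol too low. The path was traced from one starting conformer.

B: How far has each bond changed at the saddle point?

A: The charges and the Wiberg bond orders were taken from GFN2-xTB. The computed structure carries an O8-C1 bond order of 0.32 in the transition structure, a C1-Br2 bond order of 0.57 and a C4-O8 bond order of 1.39.

B: Take C1-Br2, the bond that breaks.

A: The optimised structures have C1-Br2 at 1.97 Å at the path's reactant end and C1-Br2 measuring 2.38 Å in the transition structure. The guess of 2.33 Å for C1-Br2 ended up 0.05 Å too short.

B: And O8-C1, the bond that forms?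

A: Here the computed structures show an O8-C1 length of 1.45 Å at the path's product end and O8-C1 measuring 2.03 Å in the transition state. The forecast of 2.05 Å for O8-C1 ended up 0.02 Å too long. The potential aims to copy ωB97M-V/def2-TZVPD.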